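Let us put the step on the board: `CCC=[C:1]=[O:5].C[C:8](Cl)=[C:4]=O>>CC/C=[C:1]1/[O:5][C:4](=O)[C@:8]1(C)Cl`.

Two bonds have to be made: C8-C1 forms and C4-O5 forms. Meanwhile C8-C4 drops to a single bond and C1-O5 drops to a single bond. In the product, C1, O5, C4 and C8 make a four-membered ring, with a carbonyl oxygen on C4, and with the methyl group and the chlorine on C8. C1 keeps its double bond to the carbon that carries the ethyl group.

As drawn, from left to right, this step is a [2+2] cycloaddition of two ketenes to a 4-alkylidene beta-lactone (the diketene type).

We located the saddle point and the minima on both sides at B3LYP-D3(BJ)/def2-SVP, and every other level we discuss is a single point on those geometries. So we have two open questions. How high is this saddle point, and what becomes of that number when we leave the geometries alone and change the level?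

We need our convention on the board: what follows is electronic energy at B3LYP-D3(BJ)/def2-SVP in the gas phase wherever nothing else is named, with each barrier counted from the separated molecules.

Let us take the shifts one level at a time, beginning with this one: in electronic energy in the gas phase, the change from B3LYP-D3(BJ)/def2-SVP to B3LYP-D3(BJ)/def2-TZVP//B3LYP-D3(BJ)/def2-SVP raises the barrier, counted from the separated molecules, by 3.5 kcal/mol. We write the next beneath it: in electronic energy in the gas phase, the change from B3LYP-D3(BJ)/def2-SVP to M06-2X/def2-TZVP//B3LYP-D3(BJ)/def2-SVP raises the barrier, counted from the separated molecules, by 5.2 kcal/mol. The third single point comes next: in electronic energy in the gas phase, the change from B3LYP-D3(BJ)/def2-SVP to PBE0-D3(BJ)/def2-SVP//B3LYP-D3(BJ)/def2-SVP lowers the barrier, counted from the separated molecules, by 1.5 kcal/mol. Then comes the fourth: in electronic energy in the gas phase, the change from B3LYP-D3(BJ)/def2-SVP to ωB97M-V/def2-TZVP//B3LYP-D3(BJ)/def2-SVP raises the barrier, counted from the separated molecules, by 3.4 kcal/mol. And for the fifth, in electronic energy in the gas phase, the change from B3LYP-D3(BJ)/def2-SVP to ωB97X-D/def2-TZVP//B3LYP-D3(BJ)/def2-SVP raises the barrier, counted from the separated molecules, by 6.3 kcal/mol.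

With the shifts in front of us, we turn to the heights themselves.

On the geometries optimised at B3LYP-D3(BJ)/def2-SVP, the saddle point's and those of the minima on both sides, the barrier in electronic energy above the separated molecules in the gas phase comes to 18.3 kcal/mol at B3LYP-D3(BJ)/def2-SVP, 21.8 kcal/mol at B3LYP-D3(BJ)/def2-TZVP, 23.5 kcal/mol at M06-2X/def2-TZVP, 16.8 kcal/mol at PBE0-D3(BJ)/def2-SVP, 21.7 kcal/mol at ωB97M-V/def2-TZVP and 24.6 kcal/mol at ωB97X-D/def2-TZVP.

Now we look at the other end of the step, the product ring against the two separated ketenes. We begin with a reaction energy in electronic energy between the separate, relaxed molecules of the two sides at B3LYP-D3(BJ)/def2-SVP in the gas phase that comes to -36.1 kcal/mol. Beside it we note a reaction energy in electronic energy between the separate, relaxed molecules of the two sides at B3LYP-D3(BJ)/def2-TZVP//B3LYP-D3(BJ)/def2-SVP in the gas phase that comes to -29.3 kcal/mol. The next line carries a reaction energy in electronic energy between the separate, relaxed molecules of the two sides at M06-2X/def2-TZVP//B3LYP-D3(BJ)/def2-SVP in the gas phase that comes to -34.0 kcal/mol. Then we write a reaction energy in electronic energy between the separate, relaxed molecules of the two sides at PBE0-D3(BJ)/def2-SVP//B3LYP-D3(BJ)/def2-SVP in the gas phase that comes to -43.3 kcal/mol. Below that stands a reaction energy in electronic energy between the separate, relaxed molecules of the two sides at ωB97M-V/def2-TZVP//B3LYP-D3(BJ)/def2-SVP in the gas phase that comes to -36.2 kcal/mol. Our board ends with a reaction energy in electronic energy between the separate, relaxed molecules of the two sides at ωB97X-D/def2-TZVP//B3LYP-D3(BJ)/def2-SVP in the gas phase that comes to -34.5 kcal/mol.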